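What bonds change in the step `C1(CN2c3c(cccc3)C(N(S2(=O)=O)[CH2:6][c:7]2ccccc2)=O)CCCCC1.c1cccc2c1C([N:4](C2=O)[O:9])=O>>c1cc[c:7]([CH:6]N2S(=O)(=O)N(c3c(cccc3)C2=O)CC2CCCCC2)cc1.C1(c2ccccc2C([N:4]1[OH:9])=O)=O`, and how high is its barrier?

In the substrate, C6 is a methylene carbon. It bears H6 and one further hydrogen, the phenyl ring through C7, and a ring nitrogen. That nitrogen stands between a carbonyl group and a sulfonyl group. The cyclohexylmethyl group is attached to the other nitrogen of the same ring. In the phthalimide oxyl, O9 is an oxygen radical centre bonded to N4, and N4 stands between the two carbonyl groups of the phthalimide ring.

This is a hydrogen atom transfer to the phthalimide N-oxyl radical.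

As drawn, H6-O9 forms and C6-H6 breaks. In the products, C6 is a carbon radical centre beside the phenyl ring, and O9 carries the former H6 as a hydroxyl group on N4. Two questions are open. How long is each bond to H6 in the transition structure? And what happens to C6-C7 and N4-O9, the neighbouring bonds of the carbon giving up H6 and the oxygen taking it up?

The optimised saddle point has 1.23 Å for H6-O9 and 1.34 Å for C6-H6 at the saddle point. For comparison, the computation yields C6-H6 at 1.09 Å in the path's first minimum and H6-O9 at 0.98 Å at the path's end.

On the carbon side, the three structures give C6-C7 measuring 1.51 Å in the path's first minimum, C6-C7 at 1.47 Å at the saddle point and C6-C7 at 1.40 Å in the path's last minimum. On the oxygen side, they give an N4-O9 length of 1.25 Å in the path's first minimum, N4-O9 at 1.32 Å in the transition structure and N4-O9 at 1.36 Å at the end of the path.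

How large is the barrier, and where does the step come out? Now the energies, with the setting: gas-phase electronic energy, with barriers counted from the complex of the two partners. The neural network potential OrbMol v2 supplied the energies and structures. The potential was fitted to ωB97M-V/def2-TZVPD. Every electronic energy holds a correction from a small network trained on related steps at the potential's target DFT level. Read from left to right, the step has a barrier of 30.1 kcal/mol. For the products, the computation yields a reaction energy that comes to 6.7 kcal/mol, from the first minimum to the last, where the products remain together as one complex. Just one starting conformer and arrangement of the partners was followed. Zero-point energy is left out of the electronic energies, and a hydrogen moves in this step. Not drawn is a hydrogen bond at the end, from the former H6 to a carbonyl oxygen (three bonds from C6).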